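`[CH:5]#[N+:3][S-:7].C1C[C:6](=[O:9])C1`

C5 carries one hydrogen beyond its triple bond to N3, S7 is the one other atom on N3, and the carbonyl carbon C6 stands in a four-membered carbon ring: `[CH:5]#[N+:3][S-:7].C1C[C:6](=[O:9])C1>>C1C[C:6]2(C1)[S:7][N:3]=[CH:5][O:9]2`

As drawn, from left to right, this step is a 1,3-dipolar cycloaddition of a nitrile sulfide to a carbonyl group.

What are the two molecules? `[CH:5]#[N+:3][S-:7]` is an open chain of three heavy atoms, C5, N3 and S7, with a formal positive charge on N3 and a formal negative charge on S7. `[O:9]=[C:6]1CCC1` is cyclobutanone: a ring of four carbon atoms, one of which is C6, double-bonded to O9. The two ring neighbours of C6 are methylene groups, and the remaining ring atom is a third methylene group.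

Which atoms find new partners? The two ends of the chain do, and each meets one atom of the carbonyl group. C5-O9 forms, joining the hydrogen-bearing carbon end to the carbonyl oxygen. S7-C6 forms, joining the sulfur end to the carbonyl carbon. Two bonds form, and no bond breaks.

What becomes of the multiple bonds? C5-N3, a triple bond in the chain, is a double bond in the product. O9-C6 drops to a single bond.

What is new in the product? `[CH:5]1=[N:3][S:7][C:6]2(CCC2)[O:9]1` holds a five-membered ring made of C5, N3, S7, C6 and O9. C6 is a spiro centre, shared between this new ring and the intact four-membered carbon ring, and it bears S7 and O9. C5 bears its hydrogen and O9, and the formal charges of the chain are gone.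

Barriers from the separated molecules, in electronic energy, in the gas phase, on geometries optimised at B3LYP-D3(BJ)/def2-SVP.

At B3LYP-D3(BJ)/def2-SVP this step's barrier is 6.5 kcal/mol, at B3LYP-D3(BJ)/def2-TZVP 9.1 kcal/mol: a move by +2.6 kcal/mol.

Among the 35 steps of its class computed alike the median move is +3.3 kcal/mol; between +2.2 kcal/mol and +4.2 kcal/mol lie eight of ten: this step lies inside that span.

A next step of this class computed alike: its barrier at B3LYP-D3(BJ)/def2-SVP plus the class's median, give or take 1.1 kcal/mol, is what to expect at B3LYP-D3(BJ)/def2-TZVP: it held in eight of ten or more of these steps.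

On this step itself 6.5 kcal/mol with the median added gives 9.8 kcal/mol, 0.7 kcal/mol from the 9.1 kcal/mol at B3LYP-D3(BJ)/def2-TZVP: within that allowance; taken as it is, the barrier at B3LYP-D3(BJ)/def2-SVP misses that at B3LYP-D3(BJ)/def2-TZVP by 2.6 kcal/mol; this step is one of the 35 steps counted.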